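On seeing the structures, the forecaster pictured a hydrogen migrating between two atoms that it mistakenly assumed to be directly bonded, when in fact a ring carbon lies between them. From that mistaken premise, the forecaster thought that the hydrogen would have to pass through a tight triangular arrangement, and it reasoned that a shift confined in this way should carry a large barrier whatever the energy balance. The forecaster argued that the product, with its carbanion and its ammonium centre, would have nothing around it in the gas phase to steady the separated charges. It reasoned that the ring oxygen next to the carbanion might help somewhat, and it thought that the second amino group would do nothing useful for that centre. The forecaster concluded that the barrier should be of the size it held to be typical of hydrogen shifts that create an ylide, a mistaken description of this product, which is a zwitterion whose charged atoms are not adjacent. For a step that it expected to cost so much energy, the forecaster inferred that the transition state should be late. The forecaster expected both partial bonds to hydrogen to be stretched, and it guessed that the breaking bond to carbon would be somewhat the longer of the two.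

The drawn structures set the frame for the calculation. The reactant `Nc1no[cH:9]c1[NH2:8]` is a five-membered ring holding one oxygen and one nitrogen, with two amino groups on neighbouring ring carbons. C9 is the ring carbon beside the oxygen, and it carries H9. N8 is the nitrogen of the amino group on the ring carbon next to C9. In the step, C9-H9 breaks and N8-H9 forms, which gives `Nc1no[c-:9]c1[NH3+:8]` with a formal negative charge on C9 and a formal positive charge on N8. The reacting atoms close a ring of four atoms at the transition state, made up of C9, the ring carbon that bears the amino group, N8 and H9.

The geometry comes before the energy. The calculation starts from C9-H9 at 1.09 Å at the reactant end of the path. At the saddle point it gives lengths of 1.29 Å for N8-H9 and 1.56 Å for C9-H9 at the transition state, and the vibrational analysis gives a single imaginary frequency of 1470i cm-1. How the motion in that mode is divided between the two bonds has an answer of its own: of the stretching of the two forming and breaking bonds in the imaginary mode, N8-H9 makes up 54%. The path then ends with N8-H9 at 1.04 Å at the product end of the path.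

For the electronic side a convention is needed: charges are IAO charges and bond orders are Wiberg bond orders in the IAO basis, at B3LYP-D3(BJ)/def2-SVP. The calculation gives a bond order of 0.47 for N8-H9 at the transition state and a bond order of 0.41 for C9-H9. As for the position along the change, on average the two forming and breaking bonds stand at 58% of their change in bond order. On the timing of the two bonds, along the path C9-H9 and N8-H9 change together, and the path has a single stage. The charges show where the electrons go: the calculation gives C9 with a charge of 0.03 e at the reactant end of the path and then C9 with a charge of -0.14 e at the transition state. For the nitrogen it gives N8 with a charge of -0.52 e at the reactant end of the path and then N8 with a charge of -0.37 e at the transition state.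

The energies come next, and their convention is stated once: unless something else is named, an energy here is an electronic energy at ωB97M-V/def2-TZVP on geometries from B3LYP-D3(BJ)/def2-SVP in the gas phase, and a barrier is counted from the minimum at the reactant end of the path. The calculation gives a reaction energy of 63.6 kcal/mol in electronic energy between the minima at the two ends of the path at ωB97M-V/def2-TZVP//B3LYP-D3(BJ)/def2-SVP in the gas phase. For the climb to the saddle point it gives a barrier of 77.1 kcal/mol in electronic energy above the minimum at the reactant end of the path at ωB97M-V/def2-TZVP//B3LYP-D3(BJ)/def2-SVP in the gas phase.

The guesses can now be taken one at a time. On the forming bond, the blind forecast of 1.32 Å for N8-H9 at the transition state came out 0.03 Å too long, which counts as a hit. On the breaking bond, the forecast of 1.42 Å for C9-H9 came out 0.14 Å too short, which counts as a hit. On the place of the saddle point along the path, the blind forecast that the transition state would be late does not hold: the transition state is central. On the energy, the blind forecast of 58.0 kcal/mol for the barrier in electronic energy above the minimum at the reactant end of the path at ωB97M-V/def2-TZVP//B3LYP-D3(BJ)/def2-SVP in the gas phase came out 19.1 kcal/mol too low.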